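Problem: take `C[CH:8]=[O:3].C/[CH:4]=[C:6](/C)N>>C[CH:8]1[O:3][C:6](C)(N)[CH:4]1C`, acetaldehyde plus an enamine closing to one ring product. How high is the barrier, and what kind of transition state is it? Give the answer in the following convention. Bond orders (Wiberg, IAO basis) and IAO charges are ours, at B3LYP-D3(BJ)/def2-SVP on the geometries of the RGD1 data set. The saddle point and the energies are that set's own: electronic energies at B3LYP-D3/TZVP in the gas phase, each side as the set optimised it, each molecule on its own. The set assigned the saddle point to this reaction with a trained classifier, and it reports no path followed from it at a DFT level.

Solution, beginning with the drawn structures. The aldehyde `C[CH:8]=[O:3]` has a double bond between C8 and O3. The other reactant, `C/[CH:4]=[C:6](/C)N`, has a double bond between C4 and C6, and C6 also bears the amino group and a methyl group. The product `C[CH:8]1[O:3][C:6](C)(N)[CH:4]1C` is a four-membered ring holding O3, C6, C4 and C8. Two bonds form, C4-C8 and C6-O3. C6-C4 drops to a single bond, and C8-O3 drops to a single bond as well. At the saddle point the reacting atoms form a ring of four atoms.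

What is open: how far has each of the two new bonds come at the saddle point, where does that place the saddle point, and how high does it stand?

For the distances, the optimised saddle point has C4-C8 at 1.64 Å and C6-O3 at 2.42 Å at the transition state. On the bond orders, the bond order of C4-C8 at the transition state, 0.80, is larger than that of C6-O3, 0.17. As shares of the change: C4-C8 has made 82% of its change in bond order at the transition state, and C6-O3 has made 18% of its change in bond order. How evenly do the changes run? The computed measure is a synchronicity of 0.36 at the transition state.

What about the two former double bonds? The analysis finds a bond order of 1.04 for C6-C4 at the transition state and a bond order of 1.20 for C8-O3.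

Where does the saddle point stand? For the mean, the two forming bonds have made 50% of their change in bond order on average, and the saddle point is central.

Now the energies. The calculation gives a barrier above the separate reactants that comes to 28.3 kcal/mol. For the two sides it has a reaction energy of -5.7 kcal/mol. For the back reaction there is a reverse barrier of 34.0 kcal/mol above the product.

Answer: a barrier of 28.3 kcal/mol above the separate reactants at B3LYP-D3/TZVP; a central transition state.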